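`CC/[CH:8]=[CH:7]/[CH:5]=[CH2:6].C/[CH:2]=[CH:9]/C#N>>CC[C@H:8]1[CH:7]=[CH:5][CH2:6][C@@H:2](C)[C@@H:9]1C#N`

`CC/[CH:8]=[CH:7]/[CH:5]=[CH2:6].C/[CH:2]=[CH:9]/[N+](=O)[O-]>>CC[C@H:8]1[CH:7]=[CH:5][CH2:6][C@@H:2](C)[C@@H:9]1[N+](=O)[O-]`

Each of the two reactions drawn here, read from left to right, is a Diels-Alder reaction.

The cyano member and the nitro member share one diene, a six-carbon chain whose double bonds C6-C5 and C7-C8 are joined by the single bond C5-C7, with a methylene end at C6 and an ethyl group on C8. The other molecule in each member is an alkene with its double bond between C2 and C9 and a methyl group on C2. In both members the same two bonds form, C6-C2 and C8-C9, and a six-membered ring closes through them. No bond breaks outright. C6-C5, C7-C8 and C2-C9 each drop to a single bond, and C5-C7 rises to a double bond. The one group that is changed stands on C9: a cyano group in the cyano member, a nitro group in the nitro member. It is attached directly to an atom that gains a bond, C9 being one end of the new bond C8-C9. The products are cyclohexenes with the ring double bond at C5-C7. Each carries the ethyl group on C8, the methyl group on C2 and the varied group on C9, with three stereocentres in the ring.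

Either member's barrier starts from the separated molecules; both kinds of energy are asked on one set of geometries, optimised at B3LYP-D3(BJ)/def2-SVP, with the harmonic frequencies from there; the level B3LYP-D3(BJ)/def2-SVP and the gas phase hold for every barrier here; a gap is called only where it is larger than 1.0 kcal/mol; 298.15 K and 1 atm, ideal gas, are the conditions of the free energies; from two separated molecules a barrier in free energy also counts the free motion that is lost when the two move as one at the saddle point, which the electronic energy leaves out.

The cyano member comes to a barrier of 13.4 kcal/mol in electronic energy, the nitro member to one of 7.7 kcal/mol: the nitro member has the lower one, by 5.7 kcal/mol.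

In free energy, the cyano member has a barrier of 28.4 kcal/mol and the nitro member one of 23.5 kcal/mol: the nitro member has the lower one, by 4.9 kcal/mol.

From electronic energy to free energy the cyano member's barrier moves by +15.0 kcal/mol and the nitro member's by +15.8 kcal/mol: the gap (the nitro member's barrier less the cyano member's) goes from -5.7 kcal/mol to -4.9 kcal/mol and so moves by 0.8 kcal/mol.

For the 3,505 pairs counted in this class, which 3,749 reactions make up, barriers move by 15.0 kcal/mol in the median, gaps by 0.3 kcal/mol, each taken without its sign; in eight of ten pairs the gap moves by 0.7 kcal/mol at most; where the gap is called in electronic energy, in 2,051 pairs, the order holds in free energy in 1,832, turns in 1 and is too close to call in 218; this pair is among those counted.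

For a further pair of this class, carry the gap over from electronic energy to free energy unchanged and allow 0.7 kcal/mol, which covers eight cases of ten; a single barrier is another matter: its median move, 15.0 kcal/mol, is at least twice the gap's, 0.3 kcal/mol; none of these numbers says how accurate the harmonic treatment is.

This pair's own move of the gap, 0.8 kcal/mol, lies beyond the 0.7 kcal/mol of eight in ten; the order of the two holds, with the nitro member the lower in electronic energy as in free energy.

How often such an estimate holds was counted on some computed cases of the class; for further cases it may hold less often.

With the geometries unchanged, a better level, ωB97M-V/def2-TZVP, gives electronic barriers of 19.3 kcal/mol for the cyano member and 15.3 kcal/mol for the nitro member.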